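The bonds to watch in `C[N:8]1[CH2:9][C@@:7](C)(c2cccc([N+](=O)[O-])c2)[C:3]1=O>>C[N:8]=[C:3]=O.C[C:7](c1cccc([N+](=O)[O-])c1)=[CH2:9]` are C7-C3 and C9-N8. Both stand in the four-membered ring on the left, which holds N8, C9, C7 and C3, and both are gone on the right. C3 carries the carbonyl oxygen, N8 carries a methyl group, and C7 carries a methyl group and a nitrophenyl ring. C7-C9 rises to a double bond in the alkene, and N8-C3 rises to a double bond in the isocyanate. Both of these pairs of atoms are already joined in the ring. The step drawn here, read from left to right, is a [2+2] cycloreversion of a beta-lactam to an alkene and an isocyanate.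

The saddle point of this step and the minima on both sides were optimised at B3LYP-D3(BJ)/def2-SVP, and each other level below is a single point on those geometries. How high does the saddle point stand above the lactam, how much energy separates the two sides, and how far do these numbers differ from level to level? Unless something else is named, barriers are counted from the reactant at its lowest located minimum and given in electronic energy, in the gas phase, at B3LYP-D3(BJ)/def2-SVP. The geometry's own level places the step at a 56.9 kcal/mol barrier at B3LYP-D3(BJ)/def2-SVP in the gas phase, in electronic energy, above the reactant at its lowest located minimum. The step as a whole comes to a reaction energy of 17.0 kcal/mol at B3LYP-D3(BJ)/def2-SVP in the gas phase, in electronic energy, between the separate, relaxed molecules of the two sides.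

The single points start with M06-2X/6-31G(d). Its result for the saddle point is a 61.7 kcal/mol barrier at M06-2X/6-31G(d)//B3LYP-D3(BJ)/def2-SVP in the gas phase, in electronic energy, above the reactant at its lowest located minimum. From B3LYP-D3(BJ)/def2-SVP to M06-2X/6-31G(d)//B3LYP-D3(BJ)/def2-SVP the barrier, counted from the reactant at its lowest located minimum, rises by 4.8 kcal/mol; both barriers are in electronic energy in the gas phase. Beside that barrier stands a reaction energy of 20.2 kcal/mol at M06-2X/6-31G(d)//B3LYP-D3(BJ)/def2-SVP in the gas phase, in electronic energy, between the separate, relaxed molecules of the two sides.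

The remaining three levels carry one basis set in their names. What does PBE0-D3(BJ)/def2-TZVP give for the same saddle point? On those same geometries the calculation yields a 59.1 kcal/mol barrier at PBE0-D3(BJ)/def2-TZVP//B3LYP-D3(BJ)/def2-SVP in the gas phase, in electronic energy, above the reactant at its lowest located minimum. From B3LYP-D3(BJ)/def2-SVP to PBE0-D3(BJ)/def2-TZVP//B3LYP-D3(BJ)/def2-SVP the barrier, counted from the reactant at its lowest located minimum, rises by 2.2 kcal/mol; both barriers are in electronic energy in the gas phase. For the step as a whole there is a reaction energy of 19.8 kcal/mol at PBE0-D3(BJ)/def2-TZVP//B3LYP-D3(BJ)/def2-SVP in the gas phase, in electronic energy, between the separate, relaxed molecules of the two sides.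

Two levels close the series, and ωB97M-V/def2-TZVP comes next. Here the calculation arrives at a 59.8 kcal/mol barrier at ωB97M-V/def2-TZVP//B3LYP-D3(BJ)/def2-SVP in the gas phase, in electronic energy, above the reactant at its lowest located minimum. From B3LYP-D3(BJ)/def2-SVP to ωB97M-V/def2-TZVP//B3LYP-D3(BJ)/def2-SVP the barrier, counted from the reactant at its lowest located minimum, rises by 2.9 kcal/mol; both barriers are in electronic energy in the gas phase. The two sides of the reaction are then separated by a reaction energy of 17.5 kcal/mol at ωB97M-V/def2-TZVP//B3LYP-D3(BJ)/def2-SVP in the gas phase, in electronic energy, between the separate, relaxed molecules of the two sides.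

The final single point is ωB97X-D/def2-TZVP. For the saddle point it returns a 62.0 kcal/mol barrier at ωB97X-D/def2-TZVP//B3LYP-D3(BJ)/def2-SVP in the gas phase, in electronic energy, above the reactant at its lowest located minimum. From B3LYP-D3(BJ)/def2-SVP to ωB97X-D/def2-TZVP//B3LYP-D3(BJ)/def2-SVP the barrier, counted from the reactant at its lowest located minimum, rises by 5.1 kcal/mol; both barriers are in electronic energy in the gas phase. The step as a whole stands at a reaction energy of 17.0 kcal/mol at ωB97X-D/def2-TZVP//B3LYP-D3(BJ)/def2-SVP in the gas phase, in electronic energy, between the separate, relaxed molecules of the two sides.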